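`s1c(nc(C(F)(F)F)c1C[N:2](Cc1ccccc1)CCC(F)(F)F)Nc1c(Cl)cc(Cl)cc1Cl.[CH3:6][Cl:5]`

Take the two bonds N2-C6 and C6-Cl5, and read them in this reaction with me: `s1c(nc(C(F)(F)F)c1C[N:2](Cc1ccccc1)CCC(F)(F)F)Nc1c(Cl)cc(Cl)cc1Cl.[CH3:6][Cl:5]>>FC(F)(F)CC[N@+:2](Cc1ccccc1)(Cc1sc(Nc2c(Cl)cc(Cl)cc2Cl)nc1C(F)(F)F)[CH3:6].[Cl-:5]`. N2-C6 forms and C6-Cl5 breaks. What happens here is a substitution of halide by a tertiary amine. What can you read off the drawing? In the substrate N2 carries three carbon groups; in the product it carries four and a formal positive charge, and Cl5 stands as a chloride anion.

Now, what do you quote as the barrier of this step? There is one saddle point, but several correct numbers can be attached to it. Which kind of energy do you take? From where do you count? Let us fix a convention before any number comes in: gas-phase electronic energy is meant, measured from the separated molecules, save where noted. A neural network potential named OrbMol v2 supplied structures and energies.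

How high is the saddle point, then? The step has a barrier of 32.8 kcal/mol in electronic energy above the separate molecules. A single starting conformer lies behind the barrier.

That is the bare electronic energy. The next kind to look at is free energy, with low modes after Grimme. What is that treatment? Each vibration's entropy is placed between that of a harmonic oscillator and that of a free rotor, the softer vibrations lying closer to the rotor, while zero-point energy and enthalpy stay harmonic. And what does it do to our number? Free energy (298 K and 1 atm, Grimme's treatment of low modes) instead of electronic energy raises the barrier counted from the separate molecules by 13.0 kcal/mol. You now have a barrier of 45.8 kcal/mol in free energy above the separate molecules.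

Next, the count itself. Must the zero be the two molecules apart? You have a second choice here, because the two partners can also be taken as one bound pair. For that zero, the same saddle point has a barrier of 36.7 kcal/mol in electronic energy above the partners' complex. How far apart do the two zeros lie? The electronic barrier is 3.9 kcal/mol higher from the two partners' complex than from the separate molecules. And in free energy? For that kind of energy, the same saddle point has a barrier of 38.5 kcal/mol in free energy above the complex of both partners. The potential imitates ωB97M-V with def2-TZVPD.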